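Let us start with what the forecaster could see, and what it could not. It had the structures in front of it, the bonds that change, the level and the medium, and it had no number from the calculation. You have the same view now. Here is the step: `[CH2:5]=[O+:4][O-:1].O=C(c1ccco1)[CH:2]=[CH2:6]>>O=C(c1ccco1)[C@@H:2]1[O:1][O:4][CH2:5][CH2:6]1`. As drawn, from left to right, this step is a 1,3-dipolar cycloaddition of a carbonyl oxide to an alkene. Partner A is `[CH2:5]=[O+:4][O-:1]`, which bears O1, O4 and C5, and partner B is `[CH2:6]=[CH:2]C(=O)c1ccco1`, which bears C2 and C6.

Read the drawing first. What must happen? Two bonds form, C5-C6 and O1-C2. C5-O4 drops to a single bond, and C6-C2 drops to a single bond. O1 and O4 stay bonded to each other. C2 keeps the carbonyl group that bears the furan ring. The product as drawn holds a five-membered ring.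

What would you predict from that alone? The forecaster reasoned that partner A should be a very reactive dipole with a small gap between its frontier orbitals. It expected the ketone on partner B to lower the acceptor orbital of the alkene. The forecaster concluded that the barrier above the separated molecules should be low. It also expected the step to be strongly exothermic. The forecaster reasoned that such a step should have an early transition state, with both forming bonds still long. And the lengths? The forecaster thought that C6 would be the more accessible carbon because it carries no substituent. It expected C5-C6 to be the shorter forming bond, and it expected O1-C2 to be the longer one.

Now to the calculation. How high is the barrier? The level is ωB97M-V/def2-TZVP//B3LYP-D3(BJ)/def2-SVP in the gas phase and the energies are given in enthalpy, unless something else is named; a barrier is counted from the separated molecules. Over the whole step the calculation gives a reaction energy of -65.5 kcal/mol in enthalpy between the separate, relaxed molecules of the two sides at ωB97M-V/def2-TZVP//B3LYP-D3(BJ)/def2-SVP in the gas phase. The first barrier to look at is a barrier in enthalpy above the complex of the two partners at ωB97M-V/def2-TZVP//B3LYP-D3(BJ)/def2-SVP in the gas phase that comes to 1.8 kcal/mol. Next comes a barrier in enthalpy above the separated molecules at ωB97M-V/def2-TZVP//B3LYP-D3(BJ)/def2-SVP in the gas phase that comes to -6.4 kcal/mol. The blind forecast of 9.0 kcal/mol for the barrier in enthalpy above the separated molecules at ωB97M-V/def2-TZVP//B3LYP-D3(BJ)/def2-SVP in the gas phase came out 15.4 kcal/mol too high. The minus sign means that the saddle point lies below the separated molecules, which first bind to a complex 8.2 kcal/mol below them.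

Now look at the saddle point itself. It is endo, and it has a single imaginary frequency of 76i cm-1. C5-C6 makes up 88% of the stretching of the two forming bonds in the imaginary mode, and O1-C2 makes up 12% of the stretching of the two forming bonds in the imaginary mode.

Where do the reacting ends stand? The optimised structure has C5-C6 at 3.31 Å at the transition state. The forecast of 2.15 Å for C5-C6 came out 1.16 Å too short. The other forming bond shows O1-C2 at 2.90 Å. The forecast of 2.35 Å for O1-C2 came out 0.55 Å too short. The guess that C5-C6 would be the shorter forming bond does not hold: at this transition state it is the longer one. Where the path ends, you find C5-C6 at 1.54 Å at the product end of the path and O1-C2 at 1.43 Å.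

What does it cost to bring the partners into this geometry? The electronic distortion energy of partner A at B3LYP-D3(BJ)/def2-SVP in the gas phase, 0.1 kcal/mol, and that of partner B, 0.3 kcal/mol, are about the same. Set against this stands an electronic interaction energy of -8.9 kcal/mol between the two distorted partners at the transition state at B3LYP-D3(BJ)/def2-SVP in the gas phase.

How far have the bonds come? Bond orders are Wiberg bond orders in the IAO basis and charges are IAO charges, at B3LYP-D3(BJ)/def2-SVP. For the forming bonds you read a bond order of 0.02 for C5-C6 at the transition state and a bond order of 0.02 for O1-C2. The two drawn double bonds show a bond order of 1.56 for C5-O4 and a bond order of 1.89 for C6-C2. The two forming bonds have made 2% of their change in bond order on average. At the transition state, C5-C6 and O1-C2 are about equally far along. On the look of the saddle point, the blind forecast that the transition state would be early holds: the transition state is early.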